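`Cl[C:4]([CH:9]=[C:5]=[O:6])=[O:3].C[C:10](c1cc(F)cc(F)c1)=[O:2]`

What happens to the barrier and to the transition state when the aryl group on C10 of the ketone changes from 3,5-difluorophenyl to 2-methoxyphenyl?

Start with what the drawings show. Both reactions use the same partner, `[O:6]=[C:5]=[CH:9][C:4](=[O:3])Cl`, and only the ketone differs: `C[C:10](=[O:2])c1cc(F)cc(F)c1` in one member and `COc1ccccc1[C:10](C)=[O:2]` in the other. In each ketone C10 is the carbonyl carbon and O2 is its oxygen, and C10 carries a methyl group and the aryl ring. Two bonds form: O3-C10 and C5-O2. O3 is the oxygen on C4, and C5 is the central carbon of the ketene unit. A ring closes through O2 and O3. The varied group stands directly on C10, an atom that gains a bond, and one atom away from O2. In the 3,5-difluorophenyl member the ring carries two fluorines, and in the 2-methoxyphenyl member it carries a methoxy group next to the ring carbon bonded to C10.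

From these structures the forecaster reasoned that O2 would donate into C5 and that C10 would take on positive character. It expected the methoxy group to push electron density toward the carbonyl and to stabilize that charge at C10. It expected the two fluorines to do the opposite. The forecaster concluded that the 2-methoxyphenyl member should have the lower barrier and that the ring should attenuate the gap.

Energies are given in electronic energy at ωB97M-V/def2-TZVP//B3LYP-D3(BJ)/def2-SVP in the gas phase, unless something else is named, and a barrier is counted from the separated molecules. The blind forecast that the 2-methoxyphenyl member would have the lower barrier holds: the barrier in electronic energy above the separated molecules at ωB97M-V/def2-TZVP//B3LYP-D3(BJ)/def2-SVP in the gas phase for the 3,5-difluorophenyl member, 5.0 kcal/mol, is higher than that for the 2-methoxyphenyl member, 2.1 kcal/mol. As to the size of the gap, the blind forecast of 2.5 kcal/mol for the gap by which the 2-methoxyphenyl member would lie below the other, both barriers taken in electronic energy above the separated molecules at ωB97M-V/def2-TZVP//B3LYP-D3(BJ)/def2-SVP in the gas phase, came out 0.4 kcal/mol too small, which counts as a hit. For the change of aryl group on C10, the calculation finds that the barrier in electronic energy above the separated molecules at ωB97M-V/def2-TZVP//B3LYP-D3(BJ)/def2-SVP in the gas phase of the 2-methoxyphenyl member lies 2.9 kcal/mol below that of the 3,5-difluorophenyl member.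

For the transition states, bond orders are Wiberg bond orders in the IAO basis, at B3LYP-D3(BJ)/def2-SVP. Take the bonds one at a time. O2 sits one atom from the varied group, and C5-O2 is the bond it makes. The share of its change in bond order that C5-O2 has made at the transition state of the 2-methoxyphenyl member, 67%, is larger than that at the transition state of the 3,5-difluorophenyl member, 47%. The other new bond, O3-C10, closes on the carbon that bears the aryl ring. The two members are about the same in the share of its change in bond order that O3-C10 has made and the synchronicity, all at the transition state. Within one structure the two new bonds can be compared as well. C5-O2 is further along than O3-C10 at the transition state of the 3,5-difluorophenyl member, and at the transition state of the 2-methoxyphenyl member, O3-C10 is less advanced than C5-O2.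

Where does the step end for each member? The reaction energy in electronic energy between the separate, relaxed molecules of the two sides at ωB97M-V/def2-TZVP//B3LYP-D3(BJ)/def2-SVP in the gas phase for the 3,5-difluorophenyl member, -18.8 kcal/mol, and that for the 2-methoxyphenyl member, -19.1 kcal/mol, are about the same.

Back at the transition states, take the two forming bonds as a pair. The mean share of their change in bond order that the two forming bonds have made at the transition state of the 3,5-difluorophenyl member, 31%, is smaller than that at the transition state of the 2-methoxyphenyl member, 44%. Does that mean share go along with the barrier here?

In this pair the lower barrier in electronic energy above the separated molecules at ωB97M-V/def2-TZVP//B3LYP-D3(BJ)/def2-SVP in the gas phase goes with the larger mean share of their change in bond order that the two forming bonds have made at the transition state.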